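On seeing the structures, the forecaster thought of a bimolecular elimination in its anti arrangement. The drawn reaction is `[Br-:8].[CH3:4][CH2:7][Br:6]>>[BrH:8].[CH2:4]=[CH2:7].[Br-:6]`, and partner A is `[Br-]`, which bears Br8, and partner B is `[CH3:4][CH2:7][Br:6]`, which bears C4, H4, Br6 and C7. As drawn, Br8-H4 forms, H4-C4 breaks and C7-Br6 breaks, while C4-C7 rises to a double bond.

The forecaster reasoned that the attacking bromide is a very weak base. It reasoned further that the primary alkyl bromide carries no group able to support negative charge at C4 or positive charge at C7. A base of this kind, the forecaster argued, could not pull the proton at the outset, so the carbon-bromine bond would have to be stretching markedly by the time the hydrogen transfer gained traction. The forecaster concluded that the transition state should lie toward the product side. The hydrogen was expected to sit close to the incoming bromide, at a distance not much beyond that in the finished hydrogen bromide. The departing bromide was expected to stand clearly beyond a normal single-bond distance from C7. For the energy, the forecaster judged that the weakness of the base would make the climb from the complex demanding, above what a strong alkoxide base would need for the same substrate. The forecaster thought that a polar continuum would stabilise the starting complex, which it expected to add to the barrier counted from there.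

Geometry comes first among the computed results. The optimised saddle point is anti, with an angle H4-C4-C7-Br6 of 180° at the transition state and an angle Br8-H4-C4 of 166° at the transition state. For the new bond to hydrogen, the reference is a Br8-H4 distance of 1.45 Å at the product end of the path, and the saddle point has a Br8-H4 distance of 1.76 Å at the transition state. On this contact, the forecast of 1.72 Å for Br8-H4 is 0.04 Å shorter than the calculated value and counts as a hit. The hydrogen's old bond goes from an H4-C4 distance of 1.10 Å at the reactant end of the path to an H4-C4 distance of 1.39 Å at the transition state. The leaving group starts from a C7-Br6 distance of 2.00 Å at the reactant end of the path, and the calculation places a C7-Br6 distance of 2.99 Å at the transition state. The forecast of 2.55 Å for C7-Br6 is 0.44 Å shorter than the calculated value.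

The next question is how far each bond has come in electronic terms; by bond order is meant the Wiberg bond order in the IAO basis, by charge the IAO charge, at B3LYP-D3(BJ)/ma-def2-SVP (with p functions on hydrogen). In the calculation, Br8-H4 has made 49% of its change in bond order at the transition state, and H4-C4 has made 57% of its change in bond order. For the leaving group, C7-Br6 has made 85% of its change in bond order, and C7-Br6 is further along than Br8-H4 at the transition state. Over all of them, the three forming and breaking bonds have made 64% of their change in bond order on average at the transition state. The charges go the same route: the leaving group carries -0.16 e on Br6 at the reactant end of the path and -0.88 e on Br6 at the transition state, the base -0.99 e on Br8 at the reactant end of the path and -0.56 e on Br8 at the transition state. The vibrational analysis returns a single imaginary frequency of 953i cm-1; of the stretching of the three forming and breaking bonds in the imaginary mode, H4-C4 makes up 53%, and of the stretching of the three forming and breaking bonds in the imaginary mode, C7-Br6 makes up 0%. Concerning the position of the saddle point along the path, the blind forecast that the transition state would be late holds: this is a late transition state.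

What remains is the energy, and a convention is needed for it: unless something else is named, an energy here is a free energy (harmonic, 1 M) at ωB97M-V/def2-TZVP on geometries from B3LYP-D3(BJ)/ma-def2-SVP (with p functions on hydrogen) in a conductor-like polarizable continuum model of acetonitrile, and a barrier is counted from the complex of the two partners; the geometries were optimised in that medium too. The step ends with a reaction energy in free energy (harmonic, 1 M) between the minima at the two ends of the path at ωB97M-V/def2-TZVP//B3LYP-D3(BJ)/ma-def2-SVP (with p functions on hydrogen) in a conductor-like polarizable continuum model of acetonitrile that comes to 15.5 kcal/mol. The choice of functional matters for the climb: keeping the structures of the saddle point and of the minima on both sides as B3LYP-D3(BJ)/ma-def2-SVP (with p functions on hydrogen) gave them, the barrier in free energy (harmonic, 1 M) above the complex of the two partners in a conductor-like polarizable continuum model of acetonitrile is 25.8 kcal/mol at B3LYP-D3(BJ)/ma-def2-SVP (with p functions on hydrogen), 26.4 kcal/mol at B3LYP-D3(BJ)/def2-TZVP, 31.6 kcal/mol at M06-2X/def2-TZVP, 32.1 kcal/mol at ωB97X-D/def2-TZVP and 32.7 kcal/mol at ωB97M-V/def2-TZVP. Against the final entry of that series, the blind forecast of 29.0 kcal/mol for the barrier in free energy (harmonic, 1 M) above the complex of the two partners at ωB97M-V/def2-TZVP//B3LYP-D3(BJ)/ma-def2-SVP (with p functions on hydrogen) in a conductor-like polarizable continuum model of acetonitrile lies 3.7 kcal/mol under the calculated value.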